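How high is the barrier between the two structures on our board? Let us write them down first: `c1(c(Cl)cc(Cl)cc1Cl)-n1c2nc(Cc3[c:9]c(c(cc3)C)OC[CH:6]=[CH2:4])[nH]c(c2c(n1)CC)=O>>Cc1ccc([c:9]2c1OC[C@H:6]2[CH2:4])Cc1[nH]c(=O)c2c(n1)n(nc2CC)-c1c(cc(cc1Cl)Cl)Cl`

The change drawn is an attack of an aryl radical on an allyl group that makes a five-membered ring.

We begin with what the drawing gives us. The reactant carries its unpaired electron on C9, an aromatic ring carbon with no hydrogen. One ring neighbour of C9 bears the ether oxygen, and the other bears the methylene that links this ring to the fused heterocycle. From the oxygen, the chain runs through a methylene to C6, which bears one hydrogen, and then to the terminal C4. The drawing joins C9 to C6, the inner alkene carbon, and leaves C4 as a terminal methylene carrying the unpaired electron in the product. One bond forms, C6-C9, and none breaks as drawn. C4-C6 turns into a single bond. In the product we count five atoms in the new ring: two aromatic carbons, the oxygen and two saturated carbons.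

Two questions about geometry come next. How close do the two carbons of the new bond stand at the transition state? And how much has the alkene bond stretched in that same structure? The computed structure has C6-C9 of length 2.33 Å in the transition structure, alongside a C4-C6 distance of 1.34 Å at the transition state. Beside these we set a C4-C6 distance of 1.32 Å at the start of the path. Finally we have C6-C9 measuring 1.52 Å at the path's product end and a C4-C6 distance of 1.49 Å at the product end.

Now we turn to the energies. Here, values are gas-phase free energy (1 atm, 298 K, low modes treated after Grimme), counted from the reactant-side minimum. Energies and structures are those of a neural network potential named OrbMol v2. The step faces a barrier that comes to 3.2 kcal/mol. And where does the step finish on the energy scale? For the step as a whole, the computation gives a reaction energy that comes to -33.3 kcal/mol from one end of the path to the other. The path began from one initial conformer. The potential was trained to match ωB97M-V in def2-TZVPD.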